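A blind forecast of this step rests on the drawn structures and the list of bonds that change. No computed number enters it. The reaction as drawn is `Clc1c(cccc1)/C=C1/C(N/C(=N\[c:8]2[cH:6][c:9](Cl)c(F)cc2)S1)=O.[CH3:7]>>[C@H:6]1([C:8](/N=C2/S/C(C(=O)N2)=C\c2ccccc2Cl)=CC=C(F)[C:9]1Cl)[CH3:7]`.

The ring of the substrate carries the imine nitrogen on C8, the chlorine on C9 and a hydrogen on C6, with C6 bonded to both C8 and C9. The methyl radical brings C7. C6-C7 forms as the new bond. In the product C6 carries both the hydrogen and the methyl group, and C9-C6 and C8-C6 are drawn as single bonds. As drawn, the step is an addition of a small carbon radical to a carbon of a six-membered aromatic ring.

The forecaster reasoned that the new carbon-carbon bond should largely repay the cost to the aromatic ring. It concluded that the step should be moderately exothermic. The forecaster inferred a fairly early transition state from this. It judged polar effects small for a nearly neutral methyl radical. The forecaster thought the chlorine, the fluorine and the imine might help a little. Spin shared onto the chlorine at C9 and into the imine unit at C8 should add a small stabilisation. The substituted neighbours of C6 should oppose the incoming methyl group slightly. The forecaster expected these effects to cancel largely. That should leave an electronic barrier near the one for methyl adding to a simple arene. It reasoned that two separated species becoming one should add an entropy penalty to the free energy barrier. Zero-point and thermal terms should offset this only slightly. The forecaster expected the early transition state to keep the forming bond long. It assumed that the neighbours of C6 and the reaction energy should change this length only slightly.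

Counting starts at the separated molecules, in gas-phase free energy (298 K and 1 atm, low modes treated after Grimme). Both geometries and energies are those of OrbMol v2 (a neural network potential).

For the overall energy of the step, the calculation shows a reaction energy that comes to -7.7 kcal/mol between the separated, relaxed molecules of the two sides. The addition itself has a barrier of 17.3 kcal/mol; the blind forecast of 18.0 kcal/mol for the barrier lay 0.7 kcal/mol too high. The barrier belongs to a single starting conformer.

The geometry comes next, beginning with the ring bond between the carbon under attack and the chlorine-bearing carbon, which shows C9-C6 at 1.39 Å at the reactant end, a C9-C6 distance of 1.41 Å in the transition structure and a C9-C6 distance of 1.50 Å at the path's product end. The ring bond on the other side, toward the nitrogen-bearing carbon, shows C8-C6 measuring 1.39 Å at the path's reactant end, a C8-C6 distance of 1.42 Å at the saddle and a C8-C6 distance of 1.51 Å at the product end. The new bond comes out with a C6-C7 length of 1.54 Å at the product end. The same set of geometries shows C6-C7 of length 2.21 Å in the transition state; the guess of 2.28 Å for C6-C7 turned out 0.07 Å too long. The potential mimics ωB97M-V in def2-TZVPD. To agree with DFT on steps of this kind, the energy of the separated reactants was raised by four tenths of a kcal/mol.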